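On seeing the two structures, the forecaster thought of a ring closure in which both new bonds are made in one pass. What is there to read off the drawings? Partner A is `[CH2:2]=[N+:3](C)[N-:8]C(C)=O`, which bears C2, N3 and N8, and partner B is `C[C:7]#[C:5]C(F)(F)F`, which bears C5 and C7. In partner A, C2 is a methylene carbon doubly bonded to the positively charged N3, and N8 is the negatively charged nitrogen that carries the acetyl group. In partner B, C5 carries the trifluoromethyl group and C7 a methyl group. C2-C5 forms and N8-C7 forms, so the product `CC(=O)N1C(C)=C(C(F)(F)F)CN1C` has a five-membered ring.

The forecaster reasoned that the acetyl group would draw electron density away from N8 and leave that end a weakened nucleophile. It reasoned that C2 should then be the more reactive end of partner A. The forecaster thought, probably mistakenly, that the trifluoromethyl group should make C5 the alkyne carbon readiest to accept electrons (such a group usually gives that role to the far carbon, here C7). From this it expected a tighter contact at the carbon-carbon bond than at the nitrogen-carbon bond in the transition state. The forecaster judged an internal alkyne to be a sluggish reaction partner, and it judged the acylated partner A to be of low reactivity, so that the barrier should be an ordinary one for a cycloaddition of this kind. It expected the ring closure to release only a limited amount of free energy, and it concluded that the transition state should lie midway between reactants and product.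

What has to be known before any of this can be weighed? The geometry of the saddle point comes before everything else. How far apart are the two carbon atoms there? The optimised structure has C2-C5 measuring 2.22 Å at the transition state. The forecast of 2.20 Å for C2-C5 was 0.02 Å too short, which counts as a hit. And the nitrogen end of partner A, how close has it come to the alkyne? There the same structure shows N8-C7 measuring 2.41 Å. On this second distance, the forecast of 2.50 Å for N8-C7 was 0.09 Å too long, which counts as a hit. For scale, the finished ring has C2-C5 measuring 1.51 Å at the product end of the path and N8-C7 measuring 1.41 Å.

Distances alone do not tell what the climb costs. An energy needs its conventions stated: the level is ωB97M-V/def2-TZVP//B3LYP-D3(BJ)/def2-SVP in the gas phase and the energies are given in free energy (low modes after Grimme, 1 M), unless something else is named; a barrier is counted from the complex of the two partners. How high, then, is the saddle point? The calculation finds a 15.0 kcal/mol barrier in free energy (low modes after Grimme, 1 M) above the complex of the two partners at ωB97M-V/def2-TZVP//B3LYP-D3(BJ)/def2-SVP in the gas phase. As to that height, the blind forecast of 24.0 kcal/mol for the barrier in free energy (low modes after Grimme, 1 M) above the complex of the two partners at ωB97M-V/def2-TZVP//B3LYP-D3(BJ)/def2-SVP in the gas phase was 9.0 kcal/mol too high. What lies on the other side of it? The ring closure comes with a reaction energy in free energy (low modes after Grimme, 1 M) between the minima at the two ends of the path at ωB97M-V/def2-TZVP//B3LYP-D3(BJ)/def2-SVP in the gas phase that comes to -52.1 kcal/mol. At this level, more free energy is released than the limited amount the forecaster expected.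

One question remains: where along the way from reactants to product does the saddle point stand? Lengths answer this only indirectly, and a count of bonding is needed; bond orders are Wiberg bond orders in the IAO basis and charges are IAO charges, at B3LYP-D3(BJ)/def2-SVP. In the calculation C2-C5 stands at 28% of its change in bond order at the transition state, and N8-C7 stands at 19% of its change in bond order. Over both bonds, the two forming bonds have made 24% of their change in bond order on average. The blind forecast that the transition state would be central does not hold: the transition state is early.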